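`CC[N:3]=[N+:2]=[N-:8].COC(=O)OC[C:6]#[CH:5]>>CC[n:3]1[n:2][n:8][cH:5][c:6]1COC(=O)OC`

`C[N:3]=[N+:2]=[N-:8].COC(=O)OC[C:6]#[CH:5]>>COC(=O)OC[c:6]1[n:3](C)[n:2][n:8][cH:5]1`

As drawn, from left to right, either reaction is a 1,3-dipolar cycloaddition of an azide to an alkyne.

One group is swapped between the two drawings: the ethyl member has an ethyl group on N3 of the azide, and the methyl member has a methyl group on that atom. N3 gains a ring bond in the reaction, and the swapped group sits directly on it. Each azide is a chain of three nitrogens: N3 carries the alkyl group, N2 in the middle has the formal plus charge, and N8 at the end has the formal minus charge. Both members use one alkyne partner, a terminal alkyne with a methyl carbonate on its side chain. C5 is the end carbon and bears the hydrogen, while C6 bears a methylene group, whose oxygen leads on to the carbonate. Two bonds form, N3-C6 and N8-C5. No bond is drawn as breaking. C6-C5, triple in the alkyne, and N2-N3 and N2-N8, double in the azide, all give up bond order and stay in the new ring. Each product holds a five-membered triazole ring of three nitrogens and two carbons. In that ring N3 keeps its ethyl or methyl group, C6 beside it keeps the carbonate side chain, and C5 keeps its hydrogen.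

The numbers compared are electronic energies at B3LYP-D3(BJ)/def2-SVP; both members' barriers are counted from the separated molecules; the energies in both media rest on the geometries optimised in the gas phase; no lower barrier is named where the two lie within 1.0 kcal/mol.

The ethyl member's barrier stands at 10.8 kcal/mol and the methyl member's at 12.5 kcal/mol in the gas phase: the ethyl member has the lower one, by 1.7 kcal/mol.

The ethyl member comes to a barrier of 12.3 kcal/mol in a conductor-like polarizable continuum model of toluene, the methyl member to one of 13.5 kcal/mol; the ethyl member's is the lower by 1.2 kcal/mol.

From the gas phase to the conductor-like model of toluene the ethyl member's barrier moves by +1.5 kcal/mol and the methyl member's by +1.0 kcal/mol; the gap between the two, counted as the methyl member's barrier less the ethyl member's, changes from +1.7 kcal/mol to +1.2 kcal/mol, by 0.5 kcal/mol.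

For the 420 pairs counted in this class, which 327 reactions make up, a barrier's move has a median size of 1.2 kcal/mol, a gap's move one of 0.2 kcal/mol, and eight of ten gaps move by no more than 0.5 kcal/mol; the order that is called in the gas phase, in 226 pairs, stands in the conductor-like model of toluene in 201, is turned round in none and is too close to call in 25; this pair is among those counted.

When a further pair of the class is taken up, the gap in the gas phase stands for the gap in the conductor-like model of toluene, give or take 0.5 kcal/mol in eight cases of ten; against a gap's 0.2 kcal/mol, a barrier's own median move is 1.2 kcal/mol: twice as much or more; these numbers leave aside how near the continuum model comes to the truth.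

With 0.5 kcal/mol, the move of this pair's gap lies within the 0.5 kcal/mol that eight of ten keep; the order of the two holds, with the ethyl member the lower in the gas phase as in the conductor-like model of toluene.

How often such an estimate holds was counted on some computed cases of the class; for further cases it may hold less often.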